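In `NC[C:5](C[CH:7]=[O:8])([OH:6])[CH2:3]O>>NC[C:5](C[CH:7]([OH:8])[CH2:3]O)=[O:6]`, C7-C3 and O8-H6 have to be made, and C3-C5 and O6-H6 have to be broken. A class here gathers steps in which the same bonds change; in this step a carbon-carbon bond forms, a hydrogen-oxygen bond forms, a carbon-carbon bond breaks, a hydrogen-oxygen bond breaks, a carbon-oxygen single bond becomes a double bond and a carbon-oxygen double bond becomes a single bond; its fellow members are steps that start from one molecule, from two public data sets, recomputed here. Of a structure only the changing bonds, and which of them have an atom in common, decide on membership; 10 non-hydrogen atoms is the largest member's size. The reactant `NC[C:5]([OH:6])([CH2:3]O)C[CH:7]=[O:8]` is a single open-chain molecule with a primary amino group at one end. Its C5 is a tertiary alcohol carbon. This carbon bears the hydroxyl oxygen O6 with its hydrogen H6, an aminomethyl group, the hydroxymethyl carbon C3, and a methylene group that joins it to the aldehyde carbon C7. C3 carries two hydrogens and its own hydroxyl group, and C7 carries one hydrogen and the carbonyl oxygen O8. One methylene carbon therefore separates C5 from C7. The hydroxymethyl carbon C3 passes from C5 to C7, and H6 passes from O6 to O8. At the saddle point the reacting atoms C3, C5, O6, H6, O8 and C7 form a ring of six atoms. C5-O6 rises to a double bond, and C7-O8 drops to a single bond. The product `NC[C:5](=[O:6])C[CH:7]([OH:8])[CH2:3]O` is a ketone at C5 with O6 as its carbonyl oxygen, and its C7 is a secondary alcohol carbon bearing the new hydroxyl group O8-H6 and the hydroxymethyl carbon C3. Electronic energies in the gas phase, barriers from the minimum at the reactant end of the path; both levels on geometries from B3LYP-D3(BJ)/def2-SVP. +0.6 kcal/mol: by so much this step's barrier moves from M06-2X/def2-TZVP, 68.4 kcal/mol, to ωB97M-V/def2-TZVP, 69.0 kcal/mol. Among the 178 steps of its class computed alike the median move is +0.4 kcal/mol; between -0.5 kcal/mol and +2.2 kcal/mol lie eight of ten: this step lies inside that span. In the median the class hardly moves, by +0.4 kcal/mol: what matters is the allowance; take the barrier at M06-2X/def2-TZVP of a next step computed alike and add the median of its class; the barrier at ωB97M-V/def2-TZVP should lie within 1.8 kcal/mol of that: in the class itself that held for eight of ten or more of the steps. Left as it stands, this step's 68.4 kcal/mol at M06-2X/def2-TZVP lies 0.6 kcal/mol from its barrier at ωB97M-V/def2-TZVP; adding the median gives 68.8 kcal/mol and leaves 0.2 kcal/mol: within the allowance. This step is itself among the 178 steps counted.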